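In `c1ccc([C:8]([CH:10]=[C:3]=[O:1])=[O:5])cc1.C[C:6](C(F)F)=[O:2]>>C[C@:6]1(C(F)F)[O:5][C:8](c2ccccc2)=[CH:10][C:3](=[O:1])[O:2]1`, O5-C6 and C3-O2 have to be made, while C6-O2, O5-C8 and C10-C3 each drops to a single bond. As drawn, from left to right, this step is a [4+2] cycloaddition of an alpha-oxoketene with a carbonyl compound to a 1,3-dioxin-4-one.

Two molecules stand on the left. In the first, C8 is a ketone carbon that carries a phenyl group and the oxygen O5. Its other neighbour is C10, a carbon with one hydrogen. C10 is double-bonded to C3, and C3 is double-bonded to O1, and these three atoms are the ketene end of the molecule. The second molecule is a simple ketone. Its carbonyl carbon is C6, its carbonyl oxygen is O2, and C6 carries a methyl group and a difluoromethyl group.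

O5-C6 ties the ketone oxygen of the first molecule to the carbonyl carbon of the second. C3-O2 ties the central ketene carbon to the carbonyl oxygen of the second. C8-C10 rises to a double bond.

The right side holds one molecule, with a six-membered ring made of C6, O5, C8, C10, C3 and O2. C6 stands between the two ring oxygens and bears the methyl and difluoromethyl groups, four different groups in all, and the drawing shows one of its two mirror forms. C8 bears the phenyl group. C3 bears O1 as a carbonyl oxygen and, with O2, makes up an ester group inside the ring.

The comparison is of electronic energies in the gas phase; reaction energies are differences between the separate, relaxed molecules of the two sides; both levels are run on one set of geometries, from B3LYP-D3(BJ)/def2-SVP. This step's reaction energy is -33.4 kcal/mol at B3LYP-D3(BJ)/def2-SVP and -24.8 kcal/mol at B3LYP-D3(BJ)/def2-TZVP: a shift of +8.6 kcal/mol. Within the class, over 473 counted steps, shifts run from +6.4 kcal/mol to +9.2 kcal/mol in eight cases of ten, with a median of +7.6 kcal/mol; this step, one of those counted, lies inside that span. With a further step of this class in hand, its reaction energy at B3LYP-D3(BJ)/def2-SVP plus 7.6 kcal/mol stands for the one at B3LYP-D3(BJ)/def2-TZVP; the margin is 1.6 kcal/mol, that span's farthest reach from its median; the margin is on the shift between the two levels alone, not on how accurate either level is. Applied to this step, the rule turns -33.4 kcal/mol into -25.8 kcal/mol (plus 7.6 kcal/mol), where B3LYP-D3(BJ)/def2-TZVP gives -24.8 kcal/mol, a gap of 1.0 kcal/mol, inside the margin. B3LYP-D3(BJ)/def2-TZVP puts this step's reaction energy too high: on the same geometries ωB97M-V/def2-TZVP gives -30.9 kcal/mol.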